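The question: how far along its path does the saddle point of this step lie, and where does that stand among the steps of its class? The groups at the reacting atoms can be read off `COC(=O)[N-:2][N+:7](C)=[CH2:8].NC(=O)[CH:4]=[CH2:3]>>COC(=O)[N:2]1[N:7](C)[CH2:8][CH2:3][C@@H:4]1C(N)=O`: N2 carries a methoxycarbonyl group, N7 carries a methyl group, C8 is a methylene end with no other substituent, C3 is a second methylene end, and C4 carries one hydrogen and a primary amide group. The step drawn here, read from left to right, is a 1,3-dipolar cycloaddition of an azomethine imine to an alkene.

One reactant, `[CH2:8]=[N+:7](C)[N-:2]C(=O)OC`, offers three reacting atoms in a chain: C8, N7 and N2. As drawn, N7 bears a formal positive charge and a double bond to C8, while N2 bears a formal negative charge and a single bond to N7. Neither nitrogen carries a hydrogen. The carbonyl carbon of the methoxycarbonyl group is bonded directly to N2. The other reactant, `[CH2:3]=[CH:4]C(N)=O`, is acrylamide, with C3 and C4 as its two alkene carbons. The carbonyl carbon of the amide group is bonded directly to C4, and C3 carries only hydrogens.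

Two bonds form between the partners. C8-C3 forms between the two methylene ends, and N2-C4 forms between the nitrogen with the methoxycarbonyl group and the alkene carbon with the amide group. C8-N7 drops to a single bond, and C3-C4 drops to a single bond. The link between N2 and N7 is a single bond on both sides of the arrow. The formal charges on N2 and N7 are gone in the product, `COC(=O)[N:2]1[C@@H:4](C(N)=O)[CH2:3][CH2:8][N:7]1C`. This product holds a five-membered ring, running N2, N7, C8, C3, C4 and back to N2. N2 keeps its methoxycarbonyl group, N7 its methyl group and C4 its amide group, and C4 is now a stereocentre. C8 and C3 are now adjacent methylene groups of the ring. The transition state of this step is the endo one, with the amide carbonyl group s-cis to the C3-C4 double bond. From that saddle point the path was followed down to both ends, and the answer rests on the progress of C8-C3 and N2-C4 along it.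

Counted from the complex of the two partners, the energies are electronic, at B3LYP-D3(BJ)/def2-SVP in the gas phase; how far a bond has come is measured by the share made of its change in Wiberg bond order from end to end of the path. The step has a barrier of 4.7 kcal/mol and a reaction energy of -45.0 kcal/mol. The saddle point in numbers: C8-C3 2.24 Å (bond order 0.34) and N2-C4 2.32 Å (bond order 0.23). 27%: so far, on the mean, the two forming bonds have come at the saddle point; over 120 steps of the class, computed alike, the median is 31%, and the middle eight tenths run from 27% to 34%: this step lies at the lower edge of that span, within a point of its end. Halved at the median of their reaction energies, -37.5 kcal/mol, these steps show a median of 31% at the saddle points of the more downhill half and of 32% in the other half: within a point of each other: in this class the two halves do not part; this step is of the more downhill half. Taken class by class, 87 classes computed alike: the classes' saddle points lie at a median of 27% in the third with the most downhill median reaction energies (-107.9 kcal/mol to -31.5 kcal/mol), 39% in the middle third, 51% in the third at the uphill end (-9.5 kcal/mol to +39.7 kcal/mol); this step's class, at -37.5 kcal/mol, belongs to the first third; for related steps textbooks know this direction, the more downhill the earlier the saddle point, as the Hammond postulate. On a next step of this step's class allow for 4 points to either side of the class's median: eight of ten or more of its steps lie within that.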